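Bonds to make and break in `COCC[S:2]C.C[C:4](=[O:3])[O:7][OH:8]>>COCC[S@:2](C)=[O:8].C[C:4]([OH:3])=[O:7]`: S2-O8 forms, H8-O3 forms, O8-H8 breaks, O8-O7 breaks.

As drawn, from left to right, this step is an oxidation of a sulfide or thiophene at sulfur by a peracid.

Now the partners, one at a time. The sulfide `COCC[S:2]C` is an open chain with no formal charge. S2 carries two carbon groups, a methyl and a methoxyethyl chain. Going out along that chain from S2, there are two methylene carbons, then the ether oxygen, then that oxygen's own methyl. No bond of the chain changes in this step, and neither of the two bonds from S2 to carbon changes.

The peracid `C[C:4](=[O:3])[O:7][OH:8]` is peracetic acid, also drawn with no formal charge. C4 bears a methyl group, a double bond to O3 and a single bond to O7. O7 is joined to O8, and O8 carries H8. The reacting atoms of this partner are therefore linked in one run: H8, O8, O7, C4, O3. The methyl on C4 keeps its bond to C4.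

O8 is the atom that changes partners. It begins bonded to O7 and H8, and it ends bonded to S2 alone. In `COCC[S@:2](C)=[O:8]`, the sulfoxide, S2-O8 is a new bond, drawn double. S2 there carries three groups: the methyl, the methoxyethyl chain and O8, with its configuration drawn as one specified form.

H8 ends on O3, and H8-O3 is the second new bond. Around C4 the two carbon-oxygen bonds trade places: O7-C4 rises to a double bond, and C4-O3 drops to a single bond. The result is acetic acid, `C[C:4](=[O:7])[OH:3]`, whose carbonyl oxygen is O7 and whose hydroxyl oxygen is O3. C4 keeps the same three neighbours throughout.

The count for the step: two bonds form, two break, and two change order.

Counted from the complex of the two partners, the energies are electronic, at B3LYP-D3(BJ)/def2-SVP in the gas phase; how far a bond has come is measured by the share made of its change in Wiberg bond order from end to end of the path. 12.7 kcal/mol is the barrier, -42.4 kcal/mol the reaction energy. The saddle point has S2-O8 at 2.15 Å (bond order 0.45), H8-O3 at 1.67 Å (bond order 0.14), O8-H8 at 1.00 Å (bond order 0.73) and O8-O7 at 1.84 Å (bond order 0.49). The 74 steps of its class, computed alike, have a median of 26% for how far the four forming and breaking bonds have come at the saddle point, and eight of ten lie between 22% and 32%; here it is 27% on the mean: this step lies inside that span. Halved at the median of their reaction energies, -41.7 kcal/mol, these steps show a median of 24% at the saddle points of the more downhill half and of 28% in the other half: in this class the bonds have come less far at the saddle points of the more downhill steps; this step is of the more downhill half. The 116 classes computed alike, cut in three by their median reaction energies: in the most downhill third (-107.7 kcal/mol to -31.9 kcal/mol) the classes' saddle points lie at a median of 27%, in the middle third at 40%, in the third at the uphill end (-6.0 kcal/mol to +37.8 kcal/mol) at 51%; this step's class, at -41.7 kcal/mol, is of the first third; for related steps textbooks know this direction, the more downhill the earlier the saddle point, as the Hammond postulate. On a next step of this step's class allow for 6 points to either side of the class's median: eight of ten or more of its steps lie within that; less far the more downhill that next step is. A basis as small as def2-SVP describes oxidised sulfur poorly. This step's reaction energy is better taken from ωB97M-V/def2-TZVP, which on the same geometries gives -52.0 kcal/mol. At ωB97M-V/def2-TZVP the median reaction energy for this step's class would be about -52 kcal/mol in place of -41.7 kcal/mol.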